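Study note, straight off the drawing: in `C[Si](C)(C)[C:2]1=[CH:1][C@H:7]2[N:8]=[N:9][C@:5]1(C)[N:3]=[N:11]2>>C[Si](C)(C)[c:2]1[c:5](C)[n:9][n:8][cH:7][cH:1]1.[N:11]#[N:3]`, bridgehead C5 carries a methyl group and bridgehead C7 a hydrogen, C2, bonded to C5, carries the trimethylsilyl group, and C1, between C2 and C7, has a hydrogen.

As drawn, from left to right, this step is a retro-Diels-Alder loss of dinitrogen from the bicyclic adduct of an azine and an alkyne.

The reactant `C[Si](C)(C)[C:2]1=[CH:1][C@H:7]2[N:8]=[N:9][C@:5]1(C)[N:3]=[N:11]2` has C5 and C7 linked by three bridges: one through C2 and C1, one through N9 and N8, one through N3 and N11, each drawn with a double bond. On the product side stand two separate molecules. The larger one, `C[c:5]1[n:9][n:8][cH:7][cH:1][c:2]1[Si](C)(C)C`, is a pyridazine, a six-membered ring with two adjacent nitrogens, bearing a methyl group and a trimethylsilyl group on neighbouring carbons. The other, `[N:11]#[N:3]`, is dinitrogen, made of N3 and N11. C5-N3 breaks, and N11-C7 breaks. No pair of atoms is newly bonded on the product side. N3-N11 rises from a double bond to the triple bond of dinitrogen. C5-N9, C5-C2, C7-N8 and C7-C1, all single in the reactant, gain double-bond character in the product ring. N8-N9 and C1-C2, double in the reactant, lose double-bond character.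

By reaction energy is meant the difference between the separate, relaxed molecules of the two sides; the comparison is of electronic energies in the gas phase; the two levels differ in how the energy is computed, not in the structures: the geometries are those of B3LYP-D3(BJ)/def2-SVP. The reaction energy of this step is -61.1 kcal/mol at B3LYP/def2-SVP, -56.0 kcal/mol at B3LYP-D3(BJ)/def2-SVP; that is a shift of +5.1 kcal/mol. Among the 44 steps counted for this class, the shift has its median at +5.1 kcal/mol; +5.0 kcal/mol to +5.3 kcal/mol holds eight of ten; among those counted, this step lies inside that span. As to a further step of the class, add 5.1 kcal/mol to the value at B3LYP/def2-SVP, and the result estimates that step's reaction energy at B3LYP-D3(BJ)/def2-SVP, allowing 0.2 kcal/mol, that span's farthest reach from its median; such a margin covers the move from one level to the other and says nothing of the error left at the second. On this step -61.1 kcal/mol plus 5.1 kcal/mol gives -56.0 kcal/mol, which is the value computed at B3LYP-D3(BJ)/def2-SVP to the tenth.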